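Student: How do `C=[NH+][CH2-]` and `FC(F)(F)C1=CCCCC1` become a single molecule, and how high is the barrier on the way?

Tutor: A good place to start is the reactant end of the path, with the two partners exactly as drawn, each reacting atom carrying its label: `[CH2:3]=[NH+:1][CH2-:4].FC(F)(F)[C:7]1=[CH:5]CCCC1>>FC(F)(F)[C@@:7]12CCCC[C@@H:5]1[CH2:4][NH:1][CH2:3]2`. The step drawn here, read from left to right, is a 1,3-dipolar cycloaddition of an azomethine ylide to an alkene. The ring that holds the reacting double bond sits under the dipole's middle atom, and the group on that ring's reacting carbon points away from that atom.

Take it one structure at a time, and read the labels slowly. In the first partner, N1 is bonded to two carbons: a double bond joins it to C3 and a single bond joins it to C4, with the positive formal charge on N1 and the negative one on C4. In the second partner, C7 and C5 share a double bond inside a six-membered ring. C7 carries the trifluoromethyl group and C5 a hydrogen. The other four ring atoms are methylene carbons.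

Now read the right-hand side, `FC(F)(F)[C@@:7]12CCCC[C@@H:5]1[CH2:4][NH:1][CH2:3]2`. Two bonds form, C3-C7 and C4-C5. C3-N1 drops to a single bond. C7-C5 drops to a single bond. The atoms C3, N1, C4, C5 and C7 now make a five-membered ring, fused at C5 and C7 to the six-membered ring, and N1 carries one hydrogen and no formal charge. Those are the changes the drawing demands; the calculation has to tell us the rest, the height of the way across and the place of its top.

Two conventions come in here. The charges are IAO charges and the bond orders are of Wiberg's kind, in the IAO basis. Unless the sentence names something else, read every energy as electronic energy at B3LYP-D3(BJ)/def2-SVP in the gas phase and every barrier as measured from the complex of the two partners.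

Start with the pairs C3 and C7, C4 and C5, the atoms that the two new bonds join. In the calculation, once 2% of the stretch of the path in which the bonds change lies behind, the electronic energy at B3LYP-D3(BJ)/def2-SVP in the gas phase has come to 2.2 kcal/mol above the complex of the two partners; C3-C7 measures 2.90 Å (bond order 0.06), C4-C5 measures 2.85 Å (0.07).

Where does the transition state lie? The transition state lies at 36% of the stretch of the path in which the bonds change.

How high is the barrier there? The calculation gives a barrier that comes to 5.1 kcal/mol above the complex of the two partners, in electronic energy at B3LYP-D3(BJ)/def2-SVP in the gas phase. Beside it stands a barrier that comes to 6.0 kcal/mol above the complex of the two partners, in electronic energy at ωB97M-V/def2-TZVP//B3LYP-D3(BJ)/def2-SVP in the gas phase.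

How early or late is this transition state? At the transition state the two forming bonds stand, on average, at 24% of their change in bond order; under 40% counts as early and over 60% as late, so it is early; the per cent of the stretch measures something else, the place on the way.

Along the computed path, the path runs in one stage.

Now look again at C3-C7 and C4-C5, the two bonds of the new ring. Then, once 99% of the stretch of the path in which the bonds change lies behind, the electronic energy at B3LYP-D3(BJ)/def2-SVP in the gas phase has come to 44.9 kcal/mol below the complex of the two partners; C3-C7 measures 1.73 Å (bond order 0.89), C4-C5 measures 1.62 Å (0.95).

The point at 99% of that stretch is not the path's end: its energy stands 11.8 kcal/mol above the minimum at the product end of the path. The whole step has a reaction energy of -56.7 kcal/mol between the minima at the two ends of the path, in electronic energy at B3LYP-D3(BJ)/def2-SVP in the gas phase. For steps of this kind the more reliable ωB97M-V/def2-TZVP puts the reaction energy about 9 kcal/mol lower than B3LYP-D3(BJ)/def2-SVP does, which would make it about -66 kcal/mol for this step.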